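`[H]/N=C(\N)[C:1]1=[C:3](N)[NH:4][CH2:6]1`

Student: When this four-membered ring opens, where along the path does the C6-N4 bond let go, and how high is the climb?

Tutor: Start with what the drawing shows. The reactant is `[H]/N=C(\N)[C:1]1=[C:3](N)[NH:4][CH2:6]1`. Its ring has four atoms: C1, C3, N4 and C6. C1 and C3 share the ring's double bond. C1 carries an amidine group outside the ring, C3 carries an amino group, N4 bears one hydrogen, and C6 is a methylene carbon joined to both C1 and N4. The product is `[H]/N=C(\N)[C:1](/[C:3](N)=[N:4]/[H])=[CH2:6]`, an open chain. Comparing the two drawings gives the changes. C6-N4 breaks. C1-C6 rises to a double bond, C3-C1 drops to a single bond, and C3-N4 rises to a double bond. The four reacting atoms are the ring itself.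

What would one expect with the structures alone in hand? The forecaster reasoned that the amino group on C3 would support the emerging imine, and that the lone pair on N4 could begin to spread toward C3. It reasoned that the amidine on C1 would extend conjugation to the new methylene end. The forecaster concluded that the opening should be easier than that of the parent all-carbon ring. The forecaster pictured the stretching of the bond and the twisting of both ring ends as one motion, so it expected a smooth path over one saddle with no intermediate. The forecaster thought that an energy-releasing opening should put the saddle ahead of the midpoint, but it reasoned that the twisting would delay it to the middle.

Now walk the path. Two conventions come beforehand: the level is B3LYP-D3(BJ)/def2-SVP in the gas phase and the energies are given in electronic energy, unless something else is named; a barrier is counted from the minimum at the reactant end of the path; and bond orders are Wiberg bond orders in the IAO basis and charges are IAO charges.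

Look at the top of the climb and at the distance between C6 and N4 there: at 46% of the stretch of the path in which the bonds change the electronic energy at B3LYP-D3(BJ)/def2-SVP in the gas phase is 25.9 kcal/mol above the minimum at the reactant end of the path, with C6-N4 at 2.01 Å (bond order 0.58). As for the location of the saddle, the transition state comes at 46% of the stretch of the path in which the bonds change. On that position: the blind forecast that the transition state would be central holds: judged by how far the bond changes have come, the transition state is central.

For the height, the calculation gives a 25.9 kcal/mol barrier in electronic energy above the minimum at the reactant end of the path at B3LYP-D3(BJ)/def2-SVP in the gas phase. Beside it, on the same geometries, stands a 28.7 kcal/mol barrier in electronic energy above the minimum at the reactant end of the path at ωB97M-V/def2-TZVP//B3LYP-D3(BJ)/def2-SVP in the gas phase. On the height: the blind forecast of 28.0 kcal/mol for the barrier in electronic energy above the minimum at the reactant end of the path at B3LYP-D3(BJ)/def2-SVP in the gas phase came out 2.1 kcal/mol too high.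

Next, move past the saddle toward the open chain and look once again at C6 and N4: at 76% of the stretch of the path in which the bonds change the electronic energy at B3LYP-D3(BJ)/def2-SVP in the gas phase is 15.0 kcal/mol above the minimum at the reactant end of the path, with C6-N4 at 2.22 Å (bond order 0.22).

What remains is the shape of the path as a whole: the blind forecast that the path would run in one stage holds: along the path the bonds change in one stage.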